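In `C/[C:7](C(=O)C(F)(F)F)=[S+:3]\[O-:4].c1coc(C[C:8]#[CH:6])n1>>C[C@@:7]1(C(=O)C(F)(F)F)[S:3][O:4][C:8](Cc2ncco2)=[CH:6]1`, C7 carries a methyl group and a carbonyl group bearing a trifluoromethyl group, and its double bond leads to S3, which holds O4; S3 carries the formal positive charge and O4 the formal negative charge. On the other molecule, C8 of the triple bond carries a methylene group linked to an oxazole ring, and C6 carries a hydrogen. The step drawn here, read from left to right, is a 1,3-dipolar cycloaddition of a sulfine (a thiocarbonyl oxide) to an alkyne. This sulfine has two forms, and this step starts from the one with the larger group on carbon across from the oxygen; its barrier and reaction energy count from that form alone. Partner A is `C/[C:7](=[S+:3]\[O-:4])C(=O)C(F)(F)F`, which bears S3, O4 and C7, and partner B is `[CH:6]#[C:8]Cc1ncco1`, which bears C6 and C8. Two bonds form, C7-C6 and O4-C8, and they close a ring of five atoms: C7, S3, O4, C8 and C6. C7-S3 drops to a single bond, and the triple bond C6-C8 becomes a double bond. In the product, C7 is a ring carbon that keeps its methyl and carbonyl groups, and C8 bears O4 and the methylene group.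

How long are the new bonds where the partners meet? The calculation locates a saddle point with a single imaginary frequency of 448i cm-1, and the ring of reacting atoms there shows 2.20 Å for C7-C6 and 2.15 Å for O4-C8 at the transition state. The finished ring has C7-C6 measuring 1.52 Å at the product end of the path and O4-C8 measuring 1.35 Å. Charges are IAO charges and bond orders are Wiberg bond orders in the IAO basis, at B3LYP-D3(BJ)/def2-SVP. How far has each bond come? The new bonds show a bond order of 0.34 for C7-C6 at the transition state and a bond order of 0.29 for O4-C8, while the bonds of the partners show a bond order of 1.24 for C7-S3, a bond order of 2.45 for C6-C8 and a bond order of 1.18 for S3-O4. As a share of the whole path, C7-C6 stands at 35% of its change in bond order, and O4-C8 stands at 27% of its change in bond order. The two forming bonds have made 31% of their change in bond order on average, and the saddle point is early. How many stages does the path have? Along the path the bonds change in one stage.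

Which partner gives electrons? The gap from the HOMO of partner B to the LUMO of partner A at B3LYP-D3(BJ)/def2-SVP, 3.1 eV, is smaller than the gap from the HOMO of partner A to the LUMO of partner B at B3LYP-D3(BJ)/def2-SVP, 7.4 eV, and partner B has given up 0.09 e of charge at the transition state.

How high is the climb to this saddle point? Unless the sentence names something else, read every energy as electronic energy at PBE0-D3(BJ)/def2-SVP on geometries from B3LYP-D3(BJ)/def2-SVP in the gas phase and every barrier as measured from the complex of the two partners. The calculation gives a barrier of 21.2 kcal/mol in electronic energy above the complex of the two partners at PBE0-D3(BJ)/def2-SVP//B3LYP-D3(BJ)/def2-SVP in the gas phase. Where does the step end? The ring closes with a reaction energy that comes to -59.2 kcal/mol in electronic energy between the minima at the two ends of the path at PBE0-D3(BJ)/def2-SVP//B3LYP-D3(BJ)/def2-SVP in the gas phase. A basis as small as def2-SVP describes oxidised sulfur poorly. On the same geometries the more reliable ωB97M-V/def2-TZVP gives this step a barrier of 29.6 kcal/mol and a reaction energy of -45.0 kcal/mol.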